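`c1cc([C:10]([CH:2]=[C:5]=[O:3])=[O:7])ccn1.C1C[C:8](=[O:4])C1`

Notes on the pair. The one thing that differs is the group on C10: 4-pyridyl in `O=C=CC(=O)c1ccncc1`, trifluoromethyl in `O=C=CC(=O)C(F)(F)F`, with the same ring ketone `O=C1CCC1` as partner in both. The 4-pyridyl reaction as drawn: `c1cc([C:10]([CH:2]=[C:5]=[O:3])=[O:7])ccn1.C1C[C:8](=[O:4])C1>>c1cc([C:10]2=[CH:2][C:5](=[O:3])[O:4][C:8]3(CCC3)[O:7]2)ccn1`. C10 is bonded to O7 and to C2. Two bonds form, O7-C8 and C5-O4, and they close a new ring that is spiro at C8. As drawn, O7-C10, C2-C5 and O4-C8 drop to single bonds and C10-C2 rises to a double bond. C10 itself forms no new bond, so the group sits on a carbon right next to O7, an atom that does gain a partner.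

The forecaster reasoned that the trifluoromethyl group on C10 would withdraw electrons strongly by induction and would stabilise the negative charge taken on as O4 approaches. It reasoned that the 4-pyridyl group would withdraw less by induction and that part of its conjugation would be disturbed on the way to the transition state. The forecaster expected the trifluoromethyl member to have the lower barrier and guessed a figure for the gap.

Unless something else is named, an energy here is an electronic energy at ωB97M-V/def2-TZVP on geometries from B3LYP-D3(BJ)/def2-SVP in the gas phase, and a barrier is counted from the separated molecules. The blind forecast that the trifluoromethyl member would have the lower barrier holds: the barrier in electronic energy above the separated molecules at ωB97M-V/def2-TZVP//B3LYP-D3(BJ)/def2-SVP in the gas phase for the trifluoromethyl member, 0.5 kcal/mol, is lower than that for the 4-pyridyl member, 2.0 kcal/mol. On the size of the difference, the blind forecast of 2.5 kcal/mol for the gap by which the trifluoromethyl member would lie below the other, both barriers taken in electronic energy above the separated molecules at ωB97M-V/def2-TZVP//B3LYP-D3(BJ)/def2-SVP in the gas phase, came out 1.0 kcal/mol too large, which counts as a hit. With the 4-pyridyl group in place of the trifluoromethyl group on C10, the barrier in electronic energy above the separated molecules at ωB97M-V/def2-TZVP//B3LYP-D3(BJ)/def2-SVP in the gas phase of the 4-pyridyl member lies 1.5 kcal/mol above that of the trifluoromethyl member.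

Now the two transition states, bond by bond. The bond orders are of Wiberg's kind, in the IAO basis, at B3LYP-D3(BJ)/def2-SVP. O7 sits directly on C10. The bonds to ask about are O7-C8, then C5-O4. The optimised structures have O7-C8 at 2.27 Å and C5-O4 at 1.84 Å at the transition state of the trifluoromethyl member, and O7-C8 at 2.26 Å and C5-O4 at 1.90 Å at the transition state of the 4-pyridyl member. The two members are about the same in the O7-C8 distance and the mean share of their change in bond order that the two forming bonds have made, all at the transition state. At the other forming bond, C5-O4 at the transition state of the 4-pyridyl member, 1.90 Å, is longer than that bond at the transition state of the trifluoromethyl member, 1.84 Å. Inside each structure the two forming bonds differ: at the transition state of the trifluoromethyl member, C5-O4 is further along than O7-C8, and C5-O4 is further along than O7-C8 at the transition state of the 4-pyridyl member. On how evenly the two bonds form, the synchronicity at the transition state of the 4-pyridyl member, 0.59, is larger than that at the transition state of the trifluoromethyl member, 0.52. As for the place on the path, the transition state is early in both members. At the far end of the step, the reaction energy in electronic energy between the separate, relaxed molecules of the two sides at ωB97M-V/def2-TZVP//B3LYP-D3(BJ)/def2-SVP in the gas phase for the trifluoromethyl member, -29.1 kcal/mol, and that for the 4-pyridyl member, -29.6 kcal/mol, are about the same. A second look at the two barriers: the barrier in electronic energy above the separated molecules at B3LYP-D3(BJ)/def2-SVP in the gas phase for the 4-pyridyl member, -3.3 kcal/mol, is higher than that for the trifluoromethyl member, -4.7 kcal/mol.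

Which distance at the transition state goes along with the barrier in this pair?

In this pair the lower barrier in electronic energy above the separated molecules at ωB97M-V/def2-TZVP//B3LYP-D3(BJ)/def2-SVP in the gas phase goes with the shorter C5-O4 distance at the transition state.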